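I start with the drawing. Here is what I have: `c1ccc(SC/[C:3]([O:1][CH2:2][CH:5]=[CH2:8])=[CH:6]/Sc2ccccc2)cc1>>c1ccc(SC[C:3](=[O:1])[C@H:6](Sc2ccccc2)[CH2:8][CH:5]=[CH2:2])cc1`

C3 is the hub. It carries O1, it carries a methylene bearing a sulfur with a phenyl ring, and it is double-bonded to C6. C6 carries one hydrogen and its own sulfur with a phenyl ring. O1 links C3 to C2, a methylene. C2 is bonded to C5, and C5 is double-bonded to the terminal methylene C8. One sulfur group sits on a reacting atom, C6. The other sits next to one, C3.

Now the product side. C3 carries a carbonyl oxygen. C6 carries its hydrogen, its sulfur, C3 and C8. C5 is double-bonded to C2.

I write down the changes. C8-C6 forms. C2-O1 breaks. C3-C6 turns into a single bond. O1-C3 becomes a double bond. C8-C5 becomes single. C5-C2 becomes a double bond.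

What happens here is a Claisen rearrangement of an allyl enol ether.

Next I turn to the saddle point. How long is the forming bond there? How long is the breaking one? For scale I take C2-O1 measuring 1.44 Å at the start of the path and C8-C6 measuring 1.54 Å at the product end of the path. The saddle point shows a C8-C6 length of 2.31 Å and C2-O1 at 1.97 Å in the transition state.

Length is one measure. I want a second measure of the same picture. Bond orders are Wiberg's, computed with GFN2-xTB. The forming and breaking bonds come out as C8-C6 with a bond order of 0.28 in the transition structure and C2-O1 with a bond order of 0.38. Around C3 I find C3-C6 with a bond order of 1.40 and O1-C3 with a bond order of 1.42. Around C5 I find C5-C2 with a bond order of 1.42 and C8-C5 with a bond order of 1.53.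

Now the energy. How high is the barrier, and where does the step come out? Gas-phase electronic energy is meant, counted from the minimum at the start of the path, unless said otherwise. The neural network potential OrbMol v2 supplied both energies and geometries. The computation shows a 29.2 kcal/mol barrier. The step closes with a reaction energy that comes to -18.9 kcal/mol between the path's two minima. One initial conformer stands behind the barrier. The potential was trained to match ωB97M-V with def2-TZVPD. To match DFT on similar steps, the energy of the saddle point was lowered by three tenths of a kcal/mol.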